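`CC(=O)OC[C@:8]1(C(F)(F)F)[CH2:4][C:1](=O)[O:6]1>>CC(=O)OC[C:8](C(F)(F)F)=[O:6].O=[C:1]=[CH2:4]`

`O=[C:1]1[CH2:4][C@@:8](c2ccc(F)cc2)(C(F)(F)F)[O:6]1>>O=[C:1]=[CH2:4].Fc1ccc([C:8](C(F)(F)F)=[O:6])cc1`

Taken from left to right as drawn, each of the two reactions is a [2+2] cycloreversion of a beta-lactone to a ketene and a carbonyl compound.

One group separates the two reactions: C8 carries an acetoxymethyl group in the acetoxymethyl member and a 4-fluorophenyl group in the 4-fluorophenyl member. On the left-hand side of each reaction stands one molecule, a beta-lactone with a four-membered ring. Going round that ring, C1 is joined to C4, C4 to C8, C8 to O6, and O6 back to C1. C1 is the carbonyl carbon of the lactone, C4 is a methylene carbon, and C8 also bears a trifluoromethyl group. On the right-hand side of each reaction stand two molecules. One is ketene, built on C1 and C4, and it is the same molecule in both members. The other is a carbonyl compound with C8 as its carbonyl carbon and O6 as its carbonyl oxygen. Two ring bonds are gone on the right-hand side, C4-C8 and O6-C1, and this holds for both members. C4-C1 rises to a double bond, and so does C8-O6. The varied group sits directly on C8, an atom whose bonds change, on both sides of each reaction. In the acetoxymethyl member, its methylene carbon is the atom attached to C8, and the ester oxygen lies one atom beyond it. In the 4-fluorophenyl member, a ring carbon is attached to C8, and the fluorine stands on the opposite ring carbon.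

Two reaction energies within 1.0 kcal/mol of each other are too close to call; otherwise the more negative one is named as the lower; the level B3LYP-D3(BJ)/def2-SVP and the gas phase are common to the four reaction energies; for both members the reaction energy is taken between the separate, relaxed molecules of the two sides, right-hand side less left-hand side; structures are not part of the comparison: reactants and products are those of B3LYP-D3(BJ)/def2-SVP, and so are the harmonic frequencies; each free energy is that of ideal gases at 1 atm and 298.15 K; where one molecule becomes two, vibration is traded for the free motion of a further molecule, and the entropy so gained puts the reaction energy in free energy below the electronic one.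

For the reaction energy in electronic energy the calculation returns 36.4 kcal/mol for the acetoxymethyl member and 30.0 kcal/mol for the 4-fluorophenyl member: the 4-fluorophenyl member is lower in reaction energy by 6.4 kcal/mol.

The reaction energies in free energy are 18.5 kcal/mol (the acetoxymethyl member) and 13.0 kcal/mol (the 4-fluorophenyl member): a difference of 5.5 kcal/mol, and the 4-fluorophenyl member lies lower.

Run the 4-fluorophenyl member's reaction forwards and the acetoxymethyl member's backwards, on paper: the energy of that exchange is the 4-fluorophenyl member's reaction energy less the acetoxymethyl member's.

From electronic energy to free energy, -17.9 kcal/mol is the shift of the acetoxymethyl member's reaction energy and -17.0 kcal/mol that of the 4-fluorophenyl member's; the difference between the two changes by 0.9 kcal/mol, from -6.4 kcal/mol to -5.5 kcal/mol.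

In this class, where 170 pairs of 138 reactions are counted, a pair's difference changes by a median of 0.6 kcal/mol, against 17.6 kcal/mol for a reaction energy alone, both as sizes; in eight pairs out of ten the change is 1.1 kcal/mol or less; 136 pairs can be ranked in electronic energy, and in free energy the ranking is unchanged in 124, reversed in none and lost, as too close, in 12; this pair is one of the pairs counted for the class.

If a further pair from the class is to be judged, the difference in electronic energy is kept as the estimate in free energy, with 1.1 kcal/mol either way covering eight cases out of ten; in 124 of the 136 ranked pairs the lower member stays the same; one reaction energy alone shifts by 17.6 kcal/mol in the median, at least double the 0.6 kcal/mol of a difference; the accuracy of the harmonic treatment is not what these counts test.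

In this pair the difference changes by 0.9 kcal/mol, within the rule's 1.1 kcal/mol; the 4-fluorophenyl member stays the lower member, in electronic energy and in free energy.

How often such an estimate holds was counted on some computed cases of the class; for further cases it may hold less often.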